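A: Begin at the reactant end of the path, with the step as drawn: `C[Si](C)(C)O[CH2:9][C:6][O:5]C>>C[Si](C)(C)O/[CH:9]=[CH:6]/[O:5]C`.
B: What stands on the two carbons on the left?
A: C6 is bonded to O5 and to C9, and it bears no hydrogen. O5 carries a methyl group. C9 bears H9, a second hydrogen and an oxygen, and that oxygen carries the trimethylsilyl group.
B: And on the right?
A: The former H9 stands on C6, and a double bond joins C9 to C6. Each of these two carbons bears one hydrogen and one oxygen.
B: C9 has two hydrogens on the left. Which one moves?
A: The one we call H9. The other hydrogen stays on C9 in the drawing, and it is the one hydrogen that C9 has on the right.
B: What kind of step is that?
A: The step drawn here, read from left to right, is a 1,2-shift of hydrogen in a singlet carbene.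
B: Which bonds does the drawing change?
A: H9-C6 forms and H9-C9 breaks in the same step, and C9-C6 rises to a double bond. The methyl group on O5 and the trimethylsilyl group stay where they are drawn.
B: Then H9 travels between two neighbouring carbons, C9 and C6. Set the terms for the numbers.
A: Unless something else is named, an energy here is an electronic energy at B3LYP-D3(BJ)/def2-SVP in the gas phase, and a barrier is counted from the minimum at the reactant end of the path. Bond orders are Wiberg bond orders in the IAO basis and charges are IAO charges.
B: Take H9 between C9 and C6. What do H9-C6 and H9-C9 show on the climb?
A: In the calculation, at 25% of the stretch of the path in which the bonds change the electronic energy at B3LYP-D3(BJ)/def2-SVP in the gas phase is 9.3 kcal/mol above the minimum at the reactant end of the path, with H9-C6 at 1.62 Å (bond order 0.16), H9-C9 at 1.17 Å (0.74).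
B: Where does the transition state lie?
A: The transition state lies at 53% of the stretch of the path in which the bonds change. The path runs in one stage.
B: How far have the bond changes come there?
A: Judged by how far the bond changes have come at the transition state, 48% on average (under 40% early, over 60% late), the transition state is central; the per cent of the stretch says where it lies on the way, which is another measure.
B: How high does the transition state stand?
A: The step has a barrier in electronic energy above the minimum at the reactant end of the path at B3LYP-D3(BJ)/def2-SVP in the gas phase that comes to 16.0 kcal/mol. Beside it stands a barrier in electronic energy above the minimum at the reactant end of the path at ωB97M-V/def2-TZVP//B3LYP-D3(BJ)/def2-SVP in the gas phase that comes to 17.3 kcal/mol.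
B: What do H9-C6 and H9-C9 show past the transition state?
A: Along the path, at 90% of the stretch of the path in which the bonds change the electronic energy at B3LYP-D3(BJ)/def2-SVP in the gas phase is 3.8 kcal/mol below the minimum at the reactant end of the path, with H9-C6 at 1.15 Å (bond order 0.85), H9-C9 at 1.72 Å (0.08). At 90% of that stretch the path is not yet at its end: the energy there lies 45.4 kcal/mol above the minimum at the product end of the path. The calculation gives a -49.2 kcal/mol reaction energy in electronic energy between the minima at the two ends of the path at B3LYP-D3(BJ)/def2-SVP in the gas phase.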